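Which bonds change in the step `COC(=O)[C:4]1=[C:10](c2ccoc2)[N:8](C)[C:1](=[O:2])[C:9]1=[O:7]>>COC(=O)[C:4](/[C:10](c1ccoc1)=[N:8]/C)=[C:9]=[O:7].[C-:1]#[O+:2]`, and what barrier does the calculation give for it? The reactant `COC(=O)[C:4]1=[C:10](c2ccoc2)[N:8](C)[C:1](=[O:2])[C:9]1=[O:7]` is a five-membered ring of four carbons and one nitrogen. C4 bears the methyl ester group and is doubly bonded to C10. C10 bears a furan ring, joined through a carbon that is not bonded to the furan oxygen, and is singly bonded to N8. N8 bears a methyl group and links C10 to C1. C1 is a ring carbonyl carbon, doubly bonded to O2, and its other neighbour is C9, a ring carbonyl carbon doubly bonded to O7. C9 is bonded in turn to C4, which closes the ring. The step drawn here, read from left to right, is a loss of carbon monoxide from a pyrrole-2,3-dione to an imidoylketene.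

Two bonds break, N8-C1 and C1-C9, and both belong to C1. No bond forms between atoms that were unbonded in the reactant; each remaining change is one of order in a bond already drawn. With both of its ring bonds gone, C1 stays attached to O2 alone, and C1-O2 rises to a triple bond in `[C-]#[O+]`. The ring is open, and the four remaining ring atoms stand as a chain running N8, C10, C4, C9. Along that chain, N8-C10 rises to a double bond, C4-C10 drops to a single bond, and C9-C4 rises to a double bond. The new features of the open-chain product `C/[N:8]=[C:10](/[C:4](=[C:9]=[O:7])C(=O)OC)c1ccoc1` are the ketene unit, in which C9 bears O7 and is doubly bonded to C4, and the imine unit at C10 and N8. C4 keeps the ester group, C10 keeps the furan ring, and N8 keeps its methyl group.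

Geometries from B3LYP-D3(BJ)/def2-SVP; on them electronic energies in the gas phase, barriers from the reactant at its lowest located minimum. 49.2 kcal/mol at B3LYP/def2-SVP, 48.5 kcal/mol at B3LYP-D3(BJ)/def2-SVP: this step's barrier moves by -0.7 kcal/mol between the two. Eight of ten of the 84 steps of its class computed alike show a move between -1.0 kcal/mol and -0.1 kcal/mol, with a median of -0.5 kcal/mol: this step lies inside that span. The class's median move, -0.5 kcal/mol, is small: what counts on a next step of this class computed alike is the allowance: the barrier at B3LYP/def2-SVP with the median added came within 0.5 kcal/mol of the barrier at B3LYP-D3(BJ)/def2-SVP in eight of ten or more of these steps. Tried on this step: 48.7 kcal/mol expected, 48.5 kcal/mol found at B3LYP-D3(BJ)/def2-SVP: off by 0.2 kcal/mol, inside the allowance.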